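Student: What has to happen to the bonds in `C[Si](C)(C)O[C:10]1=[C:4](C)[O:9][C:2](=[O:8])[C:1]1=[O:3]>>C[Si](C)(C)O[C:10]([C:4](C)=[O:9])=[C:1]=[O:3].[C-:2]#[O+:8]`?

Tutor: Two bonds have to be broken, O9-C2 and C2-C1. As drawn, from left to right, this step is a loss of carbon monoxide from a furan-2,3-dione to an alpha-oxoketene.

Let us read the left side. The reactant `C[C:4]1=[C:10](O[Si](C)(C)C)[C:1](=[O:3])[C:2](=[O:8])[O:9]1` is a single molecule with a ring of five atoms: C1, C2, O9, C4 and C10. C2 is the ring atom that ends up outside the ring, and it carries O8 as a carbonyl oxygen. C1 carries O3 as a second carbonyl oxygen. The ring's carbon-carbon double bond joins C4 and C10, with a methyl group on C4 and a trimethylsilyloxy group on C10.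

The right side has two molecules. One is `[C-:2]#[O+:8]`, built from C2 and O8. C2-O8 rises to a triple bond, drawn with a formal negative charge on C2 and a formal positive charge on O8. The other is the open chain `C[C:4](=[O:9])[C:10](=[C:1]=[O:3])O[Si](C)(C)C`. O9 stays bonded to C4 alone, and O9-C4 rises to a double bond, which gives a ketone carbonyl at C4. C10-C4 drops to a single bond. C1-C10 rises to a double bond, which gives C1 its two double bonds of the ketene unit, one to C10 and one to O3. Every new bond order lies between atoms that were already bonded in the reactant, and no bond joins two atoms that were apart on the left.

Energies, geometries and harmonic frequencies alike come from B3LYP-D3(BJ)/def2-SVP, gas phase; the two reaction energies told here are taken between the separate, relaxed molecules of the two sides, as the product side's energy less the reactant side's; in this class one molecule becomes two. In electronic energy the reaction energy is 31.2 kcal/mol, with zero-point energy 26.8 kcal/mol: this step's correction comes to -4.4 kcal/mol. The correction is a change in zero-point energy, the energy that every vibration keeps even at absolute zero: where one molecule splits, some of its vibrations turn into translation and rotation of the two parts, which takes from the product side's zero-point energy. For the 8,144 computed steps of whatever class in which one molecule becomes two, the largest with 24 non-hydrogen atoms, the median correction is -3.8 kcal/mol, four in five from -5.0 kcal/mol to -2.4 kcal/mol; for any such step of a class not counted here: take 3.8 kcal/mol off its electronic reaction energy; margin 1.4 kcal/mol. Set apart as this class, 350 counted steps show a median correction of -4.3 kcal/mol, with -4.5 kcal/mol to -3.9 kcal/mol for four in five; the step told here stands inside that range. With the class known, take 4.3 kcal/mol off a further step's electronic reaction energy to get the one with zero-point energy, with a margin of 0.4 kcal/mol (how far that range reaches from its median); the margins told here describe the correction's spread, not the reaction energy's accuracy. On this step, by the count of molecules alone, 31.2 kcal/mol less 3.8 kcal/mol gives 27.4 kcal/mol, 0.6 kcal/mol from the computed 26.8 kcal/mol: inside the count's margin of 1.4 kcal/mol. The class's rule, worked likewise: 31.2 kcal/mol less 4.3 kcal/mol gives 26.9 kcal/mol, 0.1 kcal/mol from the computed 26.8 kcal/mol, inside the class's margin of 0.4 kcal/mol; here the class's rule comes nearer. For steps of this kind the more reliable ωB97M-V/def2-TZVP puts the electronic reaction energy about 8 kcal/mol lower than B3LYP-D3(BJ)/def2-SVP does, which would make it about +23 kcal/mol for this step.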